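`O=c1o[cH:7][cH:8][c:1](C(F)(F)F)[cH:3]1.CO[C:2]#[CH:6]>>CO[C:2]1=[CH:6][C@@H:7]2OC(=O)[C@H:3]1[C:1](C(F)(F)F)=[CH:8]2`

`O=c1o[cH:7][cH:8][c:1](-c2ccccc2)[cH:3]1.CO[C:2]#[CH:6]>>CO[C:2]1=[CH:6][C@@H:7]2OC(=O)[C@H:3]1[C:1](c1ccccc1)=[CH:8]2`

Each of the two reactions drawn here, read from left to right, is a Diels-Alder reaction of a 2-pyrone with an alkyne.

What stays the same in the trifluoromethyl member and the phenyl member is the alkyne and the ring skeleton of the pyrone. The alkyne is methoxyacetylene: C2 carries the methoxy group through its oxygen, and C6 is the terminal carbon with one hydrogen. The pyrone is a six-membered unsaturated lactone whose ring runs from the carbonyl carbon through the ring oxygen to C7, C8, C1 and C3, and then back to the carbonyl carbon. Its four-carbon diene is C3, C1, C8 and C7. In both reactions two new bonds form: C3-C2 closes at the methoxy-bearing end of the alkyne, and C7-C6 closes at its terminal end. No bond breaks as drawn. C3-C1 and C8-C7 each drop to a single bond, C1-C8 rises to a double bond, and C2-C6 goes from triple to double. The one change between the members is the group on C1: a trifluoromethyl group in the trifluoromethyl member, a phenyl group in the phenyl member. C1 forms no new bond to the alkyne; it is a diene carbon directly next to C3, which gains one. Each product is a bridged bicyclic lactone with C3 and C7 as bridgeheads, linked by three two-atom bridges: C2-C6, C1-C8, and the carbonyl carbon with the ring oxygen.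

At 1.0 kcal/mol or less a gap counts as too close to call; the barriers are told at B3LYP-D3(BJ)/def2-SVP, in the gas phase, all of them; both kinds of energy are asked on one set of geometries, optimised at B3LYP-D3(BJ)/def2-SVP, with the harmonic frequencies from there; a barrier means, for both members, the height above the separated molecules; the free energies are for 298.15 K, each molecule taken as an ideal gas at 1 atm; the free energy, unlike the electronic energy, counts that two separate molecules give up free motion to reach one saddle point. In electronic energy the calculation gives 16.8 kcal/mol for the trifluoromethyl member and 17.4 kcal/mol for the phenyl member, a gap of 0.6 kcal/mol: too close to call. For the trifluoromethyl member the barrier in free energy is 29.7 kcal/mol, for the phenyl member it is 30.8 kcal/mol; the gap is 1.1 kcal/mol, and the lower barrier is the trifluoromethyl member's. Going from electronic energy to free energy, the barrier of the trifluoromethyl member moves by +12.9 kcal/mol, that of the phenyl member by +13.4 kcal/mol; taken as the phenyl member's barrier less the trifluoromethyl member's, the gap is +0.6 kcal/mol in electronic energy and +1.1 kcal/mol in free energy, a move of 0.5 kcal/mol. With 533 pairs of 315 reactions of this class counted, the median size of a barrier's move is 13.3 kcal/mol, that of a gap's move 0.6 kcal/mol; 1.9 kcal/mol or less holds for eight of ten gaps; 344 of the pairs have a gap that is called in electronic energy: in free energy the order is kept in 265 of these, turned round in 4 and too close to call in 75; the count holds this pair too. Where a further pair of the class comes in, the estimate of the gap in free energy is the gap in electronic energy, to within 1.9 kcal/mol in eight cases of ten; against a gap's 0.6 kcal/mol, a barrier's own median move is 13.3 kcal/mol: twice as much or more; what is counted is how the change of the kind of energy carries through a pair, not the error of the harmonic treatment. This pair's own move of the gap, 0.5 kcal/mol, lies within the 1.9 kcal/mol of eight in ten; in electronic energy the two are too close to call; in free energy the trifluoromethyl member has the lower barrier.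

How often such an estimate holds was counted on some computed cases of the class; for further cases it may hold less often.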